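`C[C:3](=[CH2:5])[CH-:2][N+:7](Cc1ccccc1)=[CH2:1]>>C[C:3]1=[CH:2][N:7](Cc2ccccc2)[CH2:1][CH2:5]1`

`C[C:3](=[CH2:5])[CH-:2][N+:7](c1ccc(C#N)cc1)=[CH2:1]>>C[C:3]1=[CH:2][N:7](c2ccc(C#N)cc2)[CH2:1][CH2:5]1`

One class holds both reactions shown: taken from left to right as drawn, either one is a 1,5-electrocyclisation of a C-vinyl azomethine ylide.

The one change between the two reactions is the group on N7: a benzyl group in the benzyl member, a 4-cyanophenyl group in the 4-cyanophenyl member. On the left-hand side of each reaction stands an open chain. N7 bears a positive formal charge and a double bond to the methylene carbon C1. N7 is also bonded to C2, a carbon with one hydrogen and a negative formal charge. C2 is bonded to C3, which bears a methyl group and a double bond to the methylene end C5. On the right-hand side stands a neutral five-membered ring of N7, C1, C5, C3 and C2. In both members the new bond C1-C5 closes that ring. N7-C1 drops to a single bond, C3-C5 drops to a single bond, and C2-C3 rises to a double bond. The formal charges on N7 and C2 are gone. On both sides the varied group stands directly on N7, an atom of the ring and one end of N7-C1. In the benzyl member a methylene carbon joins N7 to the phenyl ring. In the 4-cyanophenyl member a ring carbon is bonded to N7, and the cyano group stands para to it.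

A reaction energy is, for both members, the difference between the reactant and the product, each at its lowest located minimum, left-hand side subtracted from right-hand side; what is compared throughout is the electronic reaction energy at B3LYP-D3(BJ)/def2-SVP; reactants and products keep their gas-phase structures, and the solvent model is applied to these in a single-point calculation; which member has the lower, that is the more negative, reaction energy is said only for differences above 1.0 kcal/mol. In the gas phase the reaction energy of the benzyl member is -39.4 kcal/mol and that of the 4-cyanophenyl member -49.7 kcal/mol: a difference of 10.3 kcal/mol, and the 4-cyanophenyl member lies lower. The reaction energies in a conductor-like polarizable continuum model of toluene are -38.3 kcal/mol (the benzyl member) and -50.1 kcal/mol (the 4-cyanophenyl member); the difference comes to 11.8 kcal/mol, and the lower value belongs to the 4-cyanophenyl member. The difference, the 4-cyanophenyl member's reaction energy less the benzyl member's, is itself a reaction energy: that of a formal exchange, the 4-cyanophenyl member's reaction run forwards and the benzyl member's run backwards. Putting the conductor-like model of toluene in place of the gas phase shifts the benzyl member's reaction energy by +1.1 kcal/mol and the 4-cyanophenyl member's by -0.4 kcal/mol; the difference reads -10.3 kcal/mol in the gas phase and -11.8 kcal/mol in the conductor-like model of toluene and so changes by 1.5 kcal/mol. For 122 pairs from 78 reactions of the class, the median shift of a reaction energy is 0.9 kcal/mol in size, the median change of a difference 0.4 kcal/mol; eight in ten differences change by 0.7 kcal/mol or less; a lower member can be named in the gas phase in 107 pairs: in the conductor-like model of toluene the same member is lower in 100, the other in none, and the call is too close in 7; this pair is part of that count. Looking ahead to the next pair of this class, no correction is applied: the difference in the gas phase is taken over in the conductor-like model of toluene, and eight times out of ten that misses by 0.7 kcal/mol or less; of the 107 ranked pairs the ranking survives in 100; one reaction energy alone shifts by 0.9 kcal/mol in the median, at least double the 0.4 kcal/mol of a difference; the accuracy of the continuum model is not what these counts test. This pair: a change of 1.5 kcal/mol in the difference, outside the 0.7 kcal/mol that covers eight pairs in ten; and the 4-cyanophenyl member keeps the lower reaction energy from the gas phase to the conductor-like model of toluene.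

How often such an estimate holds was counted on some computed cases of the class; for further cases it may hold less often.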